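`CC(C)(c1ccc([N+](=O)[O-])cc1)[C:6]#[CH:5].Cl[B:7](Cl)[Cl:8]>>CC(C)(c1ccc([N+](=O)[O-])cc1)/[C:6](=[CH:5]/[Cl:8])[B:7](Cl)Cl`

`CC(C)(C1CCC1)[C:6]#[CH:5].Cl[B:7](Cl)[Cl:8]>>CC(C)(C1CCC1)/[C:6](=[CH:5]/[Cl:8])[B:7](Cl)Cl`

The two reactions drawn here belong to one class: read from left to right, each is a haloboration of an alkyne, boron and the halogen adding to one side over four centres.

The one thing that differs between the two structures is the group on the quaternary carbon. In the 4-nitrophenyl member that group is a benzene ring with a nitro group para to the point of attachment; in the cyclobutyl member it is a saturated four-membered carbon ring, joined through one of its ring carbons. The rest of the alkyne is shared. Each is a terminal alkyne: C5 is the end carbon and carries the hydrogen, C6 is the internal carbon, and C6 is bonded to a carbon holding two methyl groups plus the changed group. The partner in both members is boron trichloride, with B7 as the boron and Cl8 as the chlorine that ends up on C5.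

Bond changes, the same in both members: C6-B7 forms, C5-Cl8 forms, B7-Cl8 breaks. C6-C5, triple in the alkyne, is drawn as a double bond in the product.

Position of the changed group: it is attached to the unlabelled quaternary carbon, and that carbon is bonded to C6. One carbon therefore stands between the group and the reacting atoms, and no bond inside the group changes.

Each product is an alkenyl dichloroborane. C6 carries B7 with its two remaining chlorines and the quaternary carbon; C5 carries Cl8 and the hydrogen, with Cl8 cis to B7 across the double bond.

The barriers are given in electronic energy, in the gas phase; the two barriers have the same kind of zero: the separated molecules; which barrier is the lower is said only for gaps over 1.0 kcal/mol; both levels use one set of geometries, optimised at B3LYP-D3(BJ)/def2-SVP.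

The 4-nitrophenyl member's barrier stands at 14.8 kcal/mol and the cyclobutyl member's at 12.7 kcal/mol at B3LYP-D3(BJ)/def2-SVP, a gap of 2.1 kcal/mol with the cyclobutyl member as the lower.

At B3LYP-D3(BJ)/def2-TZVP the calculation gives 19.9 kcal/mol for the 4-nitrophenyl member and 18.1 kcal/mol for the cyclobutyl member; the cyclobutyl member's is the lower by 1.8 kcal/mol.

The 4-nitrophenyl member's barrier moves by +5.1 kcal/mol from B3LYP-D3(BJ)/def2-SVP to B3LYP-D3(BJ)/def2-TZVP, the cyclobutyl member's by +5.4 kcal/mol; with its sign, as the cyclobutyl member's barrier less the 4-nitrophenyl member's, the gap reads -2.1 kcal/mol and then -1.8 kcal/mol: a move of 0.3 kcal/mol.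

Among 52 counted pairs that 61 reactions of the class form, 4.3 kcal/mol is the median size of a barrier's move and 0.5 kcal/mol that of a gap's; eight of ten gaps move by 0.9 kcal/mol or less; the order that is called at B3LYP-D3(BJ)/def2-SVP, in 36 pairs, stands at B3LYP-D3(BJ)/def2-TZVP in 32, is turned round in none and is too close to call in 4; the class's count takes in this pair too.

If a further pair of this class is in question, the gap at B3LYP-D3(BJ)/def2-SVP carries over to B3LYP-D3(BJ)/def2-TZVP as it is, within 0.9 kcal/mol in eight cases of ten; the barriers themselves move at least twice as far: 4.3 kcal/mol in the median against 0.5 kcal/mol; these numbers are on the change of level alone, not on how true either level is.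

Here the gap moves by 0.3 kcal/mol, which is within the allowance of 0.9 kcal/mol; the cyclobutyl member has the lower barrier at B3LYP-D3(BJ)/def2-SVP and at B3LYP-D3(BJ)/def2-TZVP alike: the order holds.

How often such an estimate holds was counted on some computed cases of the class; for further cases it may hold less often.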